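On seeing `Brc1ccc([C:1]2=[CH:3][CH2:9][S:4][CH:7]=[CH:2]2)cc1>>Brc1ccc(/[C:1]([CH:3]=[CH2:9])=[CH:2]/[CH:7]=[S:4])cc1` the forecaster thought of one thing: the carbon-sulfur double bond on the right should be a weak pi bond.

Let us read the drawing slowly before we follow that thought. On the left, S4 sits in a six-membered ring between C9, the saturated ring carbon, and C7. A bromophenyl group stands on C1, and the ring holds two double bonds, one joining C1 to C3 and one joining C2 to C7. On the right, S4-C9 is lost and the same six atoms form an open chain. S4-C7, C9-C3 and C1-C2 each rise to a double bond, while C3-C1 and C2-C7 each drop to a single bond.

The step drawn here, read from left to right, is a six-electron ring opening of a 2H-thiopyran, in which the bond from sulfur to the saturated ring carbon breaks, to an open-chain thiocarbonyl compound with a cis middle double bond.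

The forecaster reasoned that a strong carbon-sulfur single bond is traded here for that weak pi bond, so the step should be clearly uphill. It reasoned that an uphill step should have a late transition state, with S4-C9 stretched far and the new double bond at C9-C3 largely formed. The forecaster argued that sulfur is large and that its bonds are long and soft, so the S4-C9 separation at the saddle should lie well beyond a normal single bond. The forecaster judged that a thiocarbonyl group should be a poorer acceptor of the departing electrons, so the climb should exceed that of the oxygen analogue.

We leave all that on the board and turn to the calculation. Energies are given in electronic energy at ωB97M-V/def2-TZVP//B3LYP-D3(BJ)/def2-SVP in the gas phase and a barrier is counted from the reactant at its lowest located minimum, unless something else is named.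

We take the climb to the saddle: the calculation gives a 30.8 kcal/mol barrier in electronic energy above the reactant at its lowest located minimum at ωB97M-V/def2-TZVP//B3LYP-D3(BJ)/def2-SVP in the gas phase. The blind forecast of 33.0 kcal/mol for the barrier in electronic energy above the reactant at its lowest located minimum at ωB97M-V/def2-TZVP//B3LYP-D3(BJ)/def2-SVP in the gas phase turned out 2.2 kcal/mol too high. For the step from end to end, we write down a reaction energy of 19.8 kcal/mol in electronic energy between the reactant and the product, each at its lowest located minimum at ωB97M-V/def2-TZVP//B3LYP-D3(BJ)/def2-SVP in the gas phase.

Now we go to the bond that breaks. Following S4-C9 along the path, we find an S4-C9 distance of 1.84 Å at the reactant end of the path and then an S4-C9 distance of 2.62 Å at the transition state. The forecast of 2.45 Å for S4-C9 turned out 0.17 Å too short.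

For the rest of the saddle structure we need one convention: charges are IAO charges and bond orders are Wiberg bond orders in the IAO basis, at B3LYP-D3(BJ)/def2-SVP. The breaking bond carries an S4-C9 bond order of 0.29 at the transition state, and S4-C9 has covered 77% of the way to its product bond order. Around the chain we read a C9-C3 bond order of 1.61, an S4-C7 bond order of 1.60 and a C1-C2 bond order of 1.41. On the two remaining bonds we read a C3-C1 bond order of 1.25 and a C2-C7 bond order of 1.35.

Let us also put the charges on the board. The two atoms of the breaking bond carry 0.19 e on S4 at the reactant end of the path and -0.31 e on C9. Moving along the path, those same atoms carry -0.03 e on S4 at the transition state and -0.21 e on C9.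

Along the path the bonds change in one stage. On the look of the saddle, the blind forecast that the transition state would be late holds: this is a late transition state.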